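`C[SiH:3](C)[CH2:2]/[CH:6]=[CH:5]/c1cccc(Cl)c1>>C[SiH:3](C)[C@@H:5](c1cccc(Cl)c1)[CH:6]=[CH2:2]`

`CC(C)(C)/[CH:5]=[CH:6]/[CH2:2][SiH:3](C)C>>CC(C)(C)[C@H:5]([SiH:3](C)C)[CH:6]=[CH2:2]`

One class holds both reactions shown: taken from left to right as drawn, either one is a 1,3-silyl shift of an allylsilane.

One group separates the two reactions: the 3-chlorophenyl member carries a 3-chlorophenyl ring on C5, and the tert-butyl member carries a tert-butyl group on that same carbon. On the left-hand side of each stands an allylsilane: a dimethylsilyl group, silicon Si3 with its hydrogen and two methyl groups, is attached to the methylene carbon C2; C2 is joined to C6, and C6 is double-bonded to C5. On the right-hand side stands an isomer in which C5 carries the dimethylsilyl group and a terminal vinyl group. The same bonds change in both members. The right-hand side has the new bond Si3-C5, and Si3-C2 is lost. C2-C6 rises to a double bond and C6-C5 drops to a single bond. The varied group stands on C5 on both sides, directly on an atom whose bonds change. On the left, C5 is the alkene carbon not joined to C2; on the right, it is a saturated carbon with four different substituents. In the 3-chlorophenyl member the chlorine stands further off, meta to the ring carbon bonded to C5.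

One definition serves both members: right-hand side less left-hand side, taken between the reactant and the product, each at its lowest located minimum; reaction energies are ranked with their signs, the more negative being the lower, and not ranked at 1.0 kcal/mol or less apart; the four reaction energies are electronic energies, computed for the gas phase; the four numbers rest on the structures optimised at B3LYP-D3(BJ)/def2-SVP.

Taken at B3LYP-D3(BJ)/def2-SVP, the reaction energy is 5.4 kcal/mol in the 3-chlorophenyl member's case and 4.2 kcal/mol in the tert-butyl member's; the tert-butyl member's reaction energy is the lower of the two, by 1.2 kcal/mol.

The 3-chlorophenyl member's reaction energy at B3LYP-D3(BJ)/def2-TZVP amounts to 4.8 kcal/mol, the tert-butyl member's to 4.5 kcal/mol; neither is named as the lower, since 0.3 kcal/mol is too close to call.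

Run the tert-butyl member's reaction forwards and the 3-chlorophenyl member's backwards, on paper: the energy of that exchange is the tert-butyl member's reaction energy less the 3-chlorophenyl member's.

On going from B3LYP-D3(BJ)/def2-SVP to B3LYP-D3(BJ)/def2-TZVP the reaction energy of the 3-chlorophenyl member shifts by -0.6 kcal/mol, the one of the tert-butyl member by +0.3 kcal/mol: the difference goes from -1.2 kcal/mol to -0.3 kcal/mol, a change of 0.9 kcal/mol.

The count for this class covers 257 pairs built from 198 reactions: by size, reaction energies shift by 0.5 kcal/mol in the median and differences change by 0.4 kcal/mol; eight in ten differences change by no more than 0.8 kcal/mol; for the 145 pairs that can be ranked at B3LYP-D3(BJ)/def2-SVP, the ranking at B3LYP-D3(BJ)/def2-TZVP is the same in 117, reversed in none and too close to call in 28; this pair is one of the pairs counted for the class.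

In the case of one more pair from this class, estimate the difference at B3LYP-D3(BJ)/def2-TZVP by the one at B3LYP-D3(BJ)/def2-SVP; eight times out of ten the two lie within 0.8 kcal/mol; the ranking is kept in 117 of 145 ranked pairs; a difference changes by 0.4 kcal/mol in the median, a reaction energy on its own shifts by 0.5 kcal/mol: more, though not twice as much; the counts compare one setting with the other and give no verdict on either level.

For this pair the rule is off by 0.9 kcal/mol, a miss outside the 0.8 kcal/mol that covers eight pairs in ten; and a ranking is possible at B3LYP-D3(BJ)/def2-SVP (the tert-butyl member lower) but not at B3LYP-D3(BJ)/def2-TZVP.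

How often such an estimate holds was counted on some computed cases of the class; for further cases it may hold less often.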